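Two reactions for my notes, in this order: the cyclopropyl member, `C/[CH:4]=[CH:7]/[CH2:9][O:2]/[CH:1]=[CH:6]/C1CC1>>C[C@@H:4]([CH:7]=[CH2:9])[C@@H:6](C1CC1)[CH:1]=[O:2]`, then the 3-furyl member, `C/[CH:4]=[CH:7]/[CH2:9][O:2]/[CH:1]=[CH:6]/c1ccoc1>>C[C@@H:4]([CH:7]=[CH2:9])[C@@H:6](c1ccoc1)[CH:1]=[O:2]`. Taken from left to right as drawn, the one reaction is a Claisen-type [3,3]-sigmatropic rearrangement of an allyl vinyl or allyl aryl ether, sulfide or amine and so is the other.

The single change between the two: on C6 the cyclopropyl member carries a cyclopropyl group, the 3-furyl member a 3-furyl group. Now the two ends. Left-hand side, in both members: an open-chain ether. O2 links C9 on one side and C1 on the other. C9 is bonded to C7, C7-C4 is a double bond with a methyl group on C4, and C1 is double-bonded to C6. Right-hand side, in both members: an aldehyde with its carbonyl at C1 and O2, and a terminal alkene at C7 and C9, hanging on C4.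

Bonds, told once for both members: C6-C4 forms and O2-C9 breaks. C1-O2 rises to a double bond, and so does C9-C7. C6-C1 drops to a single bond, and so does C7-C4.

Where the varied group stands: directly on C6, an atom whose bonds change, on both sides. On the left C6 is an alkene carbon bonded to C1. On the right C6 is a saturated carbon bonded to C1, C4 and the group.

Lower means more negative or less positive, and a lower member is named only where the two differ by more than 1.0 kcal/mol; only the medium changes; the reaction energies stay electronic and at B3LYP-D3(BJ)/def2-SVP; a reaction energy is, for both members, the difference between the reactant and the product, each at its lowest located minimum, left-hand side subtracted from right-hand side; in the solvent model no structure is relaxed again: reactants and products stand as optimised in the gas phase. The cyclopropyl member's reaction energy in the gas phase amounts to -14.7 kcal/mol, the 3-furyl member's to -10.5 kcal/mol; the two differ by 4.2 kcal/mol, with the cyclopropyl member the lower. For the reaction energy in a conductor-like polarizable continuum model of acetonitrile the calculation returns -15.1 kcal/mol for the cyclopropyl member and -10.9 kcal/mol for the 3-furyl member: a difference of 4.2 kcal/mol, and the cyclopropyl member lies lower. The 3-furyl member's reaction energy less the cyclopropyl member's equals the energy of an exchange on paper, in which the 3-furyl member's reaction runs forwards and the cyclopropyl member's backwards. Putting the conductor-like model of acetonitrile in place of the gas phase shifts the cyclopropyl member's reaction energy by -0.4 kcal/mol and the 3-furyl member's by -0.4 kcal/mol; the difference is +4.2 kcal/mol both times: unchanged to the tenth. From 1,515 reactions of this class 1,477 pairs were formed and counted: the median sizes are 1.1 kcal/mol for the shift of a reaction energy and 0.5 kcal/mol for the change of a difference; in eight pairs out of ten the change stays at 1.1 kcal/mol or less; for the 1,083 pairs that can be ranked in the gas phase, the ranking in the conductor-like model of acetonitrile is the same in 952, reversed in none and too close to call in 131; this pair is part of that count. For a pair of the class that was not counted, estimate the difference in the conductor-like model of acetonitrile by the one in the gas phase; eight times out of ten the two lie within 1.1 kcal/mol; of the 1,083 ranked pairs the ranking survives in 952; for a single reaction energy the median shift is 1.1 kcal/mol, two times the difference's 0.5 kcal/mol or more; the counts compare one setting with the other and give no verdict on the continuum model. In this pair the difference is the same to the tenth at both settings, within the rule's 1.1 kcal/mol; the cyclopropyl member stays the lower member, in the gas phase and in the conductor-like model of acetonitrile.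

How often such an estimate holds was counted on some computed cases of the class; for further cases it may hold less often.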